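`C[C@H:9]1[C:7](c2cccc(C#N)c2)=[CH:1][CH2:2][S:4]1(=O)=O`

Two bonds have to break, C9-S4 and C2-S4, and no new pair of atoms is joined: `C[C@H:9]1[C:7](c2cccc(C#N)c2)=[CH:1][CH2:2][S:4]1(=O)=O>>C/[CH:9]=[C:7](\c1cccc(C#N)c1)[CH:1]=[CH2:2].O=[S:4]=O`. The ring of `C[C@H:9]1[C:7](c2cccc(C#N)c2)=[CH:1][CH2:2][S:4]1(=O)=O` has five atoms: S4, C9, C7, C1 and C2. C9 carries the methyl group, and C7 carries the aryl ring with its cyano group. In the drawn product, C9-C7 rises to a double bond, C1-C2 rises to a double bond, and C7-C1 drops to a single bond. As drawn, from left to right, this step is a cheletropic loss of sulfur dioxide from a 3-sulfolene to a diene.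

Where do the structures come from? The saddle point and the minima on both sides were optimised at B3LYP-D3(BJ)/def2-SVP, and each further level here is a single point on those geometries.

How high is the barrier on these structures? Energies are given in electronic energy at B3LYP-D3(BJ)/def2-SVP in the gas phase, unless something else is named, and a barrier is counted from the minimum at the reactant end of the path. In the calculation, the step from `C[C@H]1C(c2cccc(C#N)c2)=CCS1(=O)=O` has a barrier in electronic energy above the minimum at the reactant end of the path at B3LYP-D3(BJ)/def2-SVP in the gas phase that comes to 19.3 kcal/mol. The same path carries a reaction energy in electronic energy between the minima at the two ends of the path at B3LYP-D3(BJ)/def2-SVP in the gas phase that comes to 1.4 kcal/mol.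

What does B3LYP/6-31G(d) give for this saddle point? On those geometries the step has a barrier in electronic energy above the minimum at the reactant end of the path at B3LYP/6-31G(d)//B3LYP-D3(BJ)/def2-SVP in the gas phase that comes to 22.5 kcal/mol. For the two ends of the path there is a reaction energy in electronic energy between the minima at the two ends of the path at B3LYP/6-31G(d)//B3LYP-D3(BJ)/def2-SVP in the gas phase that comes to 5.0 kcal/mol. Set against B3LYP-D3(BJ)/def2-SVP, B3LYP/6-31G(d)//B3LYP-D3(BJ)/def2-SVP raises the barrier, counted from the minimum at the reactant end of the path, by 3.2 kcal/mol, both in electronic energy in the gas phase.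

The next functional enters with PBE0-D3(BJ)/def2-SVP. What barrier belongs to it? On the same geometries the step has a barrier in electronic energy above the minimum at the reactant end of the path at PBE0-D3(BJ)/def2-SVP//B3LYP-D3(BJ)/def2-SVP in the gas phase that comes to 26.2 kcal/mol. Its figure for the whole step is a reaction energy in electronic energy between the minima at the two ends of the path at PBE0-D3(BJ)/def2-SVP//B3LYP-D3(BJ)/def2-SVP in the gas phase that comes to 13.4 kcal/mol. Set against B3LYP-D3(BJ)/def2-SVP, PBE0-D3(BJ)/def2-SVP//B3LYP-D3(BJ)/def2-SVP raises the barrier, counted from the minimum at the reactant end of the path, by 7.0 kcal/mol, both in electronic energy in the gas phase.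

What happens when that functional is paired with another basis set, as in PBE0-D3(BJ)/def2-TZVP? The step then has a barrier in electronic energy above the minimum at the reactant end of the path at PBE0-D3(BJ)/def2-TZVP//B3LYP-D3(BJ)/def2-SVP in the gas phase that comes to 31.2 kcal/mol. Beside it stands a reaction energy in electronic energy between the minima at the two ends of the path at PBE0-D3(BJ)/def2-TZVP//B3LYP-D3(BJ)/def2-SVP in the gas phase that comes to 20.8 kcal/mol. Set against B3LYP-D3(BJ)/def2-SVP, PBE0-D3(BJ)/def2-TZVP//B3LYP-D3(BJ)/def2-SVP raises the barrier, counted from the minimum at the reactant end of the path, by 11.9 kcal/mol, both in electronic energy in the gas phase.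

One level remains, ωB97X-D/def2-SVP. What does it give for the same saddle point? On those geometries the step has a barrier in electronic energy above the minimum at the reactant end of the path at ωB97X-D/def2-SVP//B3LYP-D3(BJ)/def2-SVP in the gas phase that comes to 27.5 kcal/mol. The two ends of the path are separated by a reaction energy in electronic energy between the minima at the two ends of the path at ωB97X-D/def2-SVP//B3LYP-D3(BJ)/def2-SVP in the gas phase that comes to 8.5 kcal/mol. Set against B3LYP-D3(BJ)/def2-SVP, ωB97X-D/def2-SVP//B3LYP-D3(BJ)/def2-SVP raises the barrier, counted from the minimum at the reactant end of the path, by 8.3 kcal/mol, both in electronic energy in the gas phase.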